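The opening thought on seeing `C[C@H:7]([N:8]=[C:1]=O)[OH:4]>>C/[CH:7]=[N:8]\[C:1](=O)[OH:4]` is of a hydroxyl group on the move between two carbons. In the drawing, O4 sits on C7 at the start and on C1 at the end, with N8 standing between those two carbons. C7 also carries a methyl group and a hydrogen. C1 starts as the middle carbon of an isocyanate and ends as the carbon of a carbamic acid group, so the far side of the molecule changes character as well. O4-C1 forms and C7-O4 breaks. Meanwhile C7-N8 rises to a double bond and N8-C1 drops to a single bond, which leaves an imine on the side of the methyl group.

The forecaster pictured O4 bridging C7 and C1 in a tight ring of four atoms closed through N8. It reasoned that C1 would be an easy target for a lone pair on O4. It thought of the shift as a nucleophilic migration in which O4 would keep a lone pair throughout. The forecaster expected help from N8 as well. Its lone pair should push into C7 as C7-O4 stretched. The departing end should then bear positive charge with that help, and the incoming end should gain carboxylate-like negative charge. The forecaster reasoned that this push and pull would ease the shift compared with an unassisted four-centre move. It judged that the tight ring would still cost energy, and that bending the linear isocyanate would add to that cost. The forecaster judged the help and the costs against each other to reach a figure for the barrier.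

The forecaster assumed two carbon-oxygen single bonds of like strength and a reaction close to thermoneutral, and it concluded that the transition state should be central. It thought that the help from N8 would loosen C7-O4 early, and that this bond should be the longer of the two at the top of the path. From that it inferred a figure for each of the two distances.

Now to the calculation. It locates a structure with a single imaginary frequency of 535i cm-1. The path has a single stage.

Height comes next. Barriers are counted from the minimum at the reactant end of the path; unless something else is named they are given in electronic energy, in the gas phase, at M06-2X/def2-TZVP//B3LYP-D3(BJ)/def2-SVP. For this shift the calculation gives a barrier of 51.7 kcal/mol in electronic energy above the minimum at the reactant end of the path at M06-2X/def2-TZVP//B3LYP-D3(BJ)/def2-SVP in the gas phase. The blind forecast of 31.0 kcal/mol for the barrier in electronic energy above the minimum at the reactant end of the path at M06-2X/def2-TZVP//B3LYP-D3(BJ)/def2-SVP in the gas phase lies 20.7 kcal/mol under the calculated value. The overall change comes to a 0.3 kcal/mol reaction energy in electronic energy between the minima at the two ends of the path at M06-2X/def2-TZVP//B3LYP-D3(BJ)/def2-SVP in the gas phase.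

Distances tell a chemist what the atoms are doing on the way over. The bond that breaks starts with C7-O4 measuring 1.40 Å at the reactant end of the path. The optimised structure at the top of the path has C7-O4 measuring 1.90 Å at the transition state. The forecast of 1.95 Å for C7-O4 is 0.05 Å longer than the calculated value and counts as a hit. The new bond comes in with O4-C1 measuring 1.59 Å. The forecast of 1.85 Å for O4-C1 is 0.26 Å longer than the calculated value. The finished bond ends with O4-C1 measuring 1.35 Å at the product end of the path. The motion across the top can be split between these two bonds. O4-C1 makes up 32% of the stretching of the two forming and breaking bonds in the imaginary mode, and C7-O4 makes up 68% of the stretching of the two forming and breaking bonds in the imaginary mode.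

Charges and bond orders remain. The bond orders are of Wiberg's kind, in the IAO basis and the charges are IAO charges, at B3LYP-D3(BJ)/def2-SVP. The isocyanate carbon carries a charge of 0.51 e on C1 at the reactant end of the path and a charge of 0.54 e on C1 at the transition state. The migrating oxygen has a charge of -0.52 e on O4 at the reactant end of the path and a charge of -0.51 e on O4 at the transition state. The carbon it leaves has a charge of 0.22 e on C7 at the reactant end of the path and a charge of 0.27 e on C7 at the transition state.

How far have the bonds come? The two bonds to the migrating oxygen appear as O4-C1 with a bond order of 0.66 and C7-O4 with a bond order of 0.42. The two bonds to the nitrogen appear as N8-C1 with a bond order of 1.40 and C7-N8 with a bond order of 1.31. O4-C1 stands at 61% of its change in bond order, and C7-O4 stands at 58% of its change in bond order. The two forming and breaking bonds have made 60% of their change in bond order on average. The blind forecast that the transition state would be central holds: this is a central transition state.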